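`Br/[CH:5]=[CH:8]/[CH:6]=[CH2:9].CO[C:2]1=[CH:3]CCC1=O`

I start with what sits where. Bromine sits on C5, the end of a chain of four carbons: C5, C8, C6, C9. A methoxy group sits on C2. C2 is also joined to the ketone carbon of a five-membered ring. C3, its partner in the ring double bond, carries a hydrogen. I write the whole step down: `Br/[CH:5]=[CH:8]/[CH:6]=[CH2:9].CO[C:2]1=[CH:3]CCC1=O>>CO[C@@:2]12C(=O)CC[C@@H:3]1[C@@H:5](Br)[CH:8]=[CH:6][CH2:9]2`.

The step drawn here, read from left to right, is a Diels-Alder reaction.

Two bonds form: C9-C2 and C5-C3. C2-C3 drops to a single bond. C8-C5 and C9-C6 drop to single bonds as well, and C6-C8 rises to a double bond. The reacting atoms form a ring of six atoms, and the transition state is exo. C2 ends up quaternary.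

How hard should that be? The forecaster reasoned that the ketone would activate C2-C3. It thought the methoxy group on C2 would damp that activation. The bromine on C5 was not expected to help much. The forecaster judged the C5-C3 pairing to be the less natural one electronically. All of that should push the barrier up. The forecaster reasoned that trading two pi bonds for two new single bonds would be strongly exothermic. It expected the quaternary center and the fused rings to trim that gain.

Now I need energies, so I fix the ground: here the level is ωB97M-V/def2-TZVP//B3LYP-D3(BJ)/def2-SVP in the gas phase, energies are told in electronic energy and a barrier is measured from the separated molecules, save where something else is named. The climb comes out as a 21.1 kcal/mol barrier above the separated molecules, in electronic energy at ωB97M-V/def2-TZVP//B3LYP-D3(BJ)/def2-SVP in the gas phase. The blind forecast of 27.0 kcal/mol for the barrier in electronic energy above the separated molecules at ωB97M-V/def2-TZVP//B3LYP-D3(BJ)/def2-SVP in the gas phase was 5.9 kcal/mol too high.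

Where else can I start the count? The two partners can sit together as a complex. From there I get a 22.6 kcal/mol barrier above the complex of the two partners, in electronic energy at ωB97M-V/def2-TZVP//B3LYP-D3(BJ)/def2-SVP in the gas phase. I want the distance between the two zeros next, and I take it on the geometry's own level. Counted from the complex of the two partners the barrier in electronic energy at B3LYP-D3(BJ)/def2-SVP in the gas phase is 3.7 kcal/mol higher than counted from the separated molecules. The depth of the complex is no sharp number here: in a double-zeta basis close partners borrow each other's basis functions, and that lowers both the complex and the transition state by a few kcal/mol against the separated molecules.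

That settles the zero for me. Now I hold the structures still and change only the method. Keeping the structures of the saddle point and of the minima on both sides as B3LYP-D3(BJ)/def2-SVP gave them, the barrier in electronic energy above the separated molecules in the gas phase is 13.2 kcal/mol at B3LYP-D3(BJ)/def2-SVP, 15.9 kcal/mol at PBE0-D3(BJ)/def2-TZVP, 17.8 kcal/mol at ωB97X-D/def2-SVP and 21.1 kcal/mol at ωB97M-V/def2-TZVP. I take the shifts one at a time. From B3LYP-D3(BJ)/def2-SVP to PBE0-D3(BJ)/def2-TZVP//B3LYP-D3(BJ)/def2-SVP the barrier, counted from the separated molecules, rises by 2.7 kcal/mol; both barriers are in electronic energy in the gas phase. Now the other one. From B3LYP-D3(BJ)/def2-SVP to ωB97X-D/def2-SVP//B3LYP-D3(BJ)/def2-SVP the barrier, counted from the separated molecules, rises by 4.6 kcal/mol; both barriers are in electronic energy in the gas phase.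

Where does the step lead? The path ends on a reaction energy of -39.3 kcal/mol between the minima at the two ends of the path, in electronic energy at ωB97M-V/def2-TZVP//B3LYP-D3(BJ)/def2-SVP in the gas phase. I also note a reaction energy of -34.9 kcal/mol between the minima at the two ends of the path, in electronic energy at B3LYP-D3(BJ)/def2-SVP in the gas phase. The two sides show a reaction energy of -40.7 kcal/mol between the separate, relaxed molecules of the two sides, in electronic energy at ωB97M-V/def2-TZVP//B3LYP-D3(BJ)/def2-SVP in the gas phase. The blind forecast of -30.0 kcal/mol for the reaction energy in electronic energy between the separate, relaxed molecules of the two sides at ωB97M-V/def2-TZVP//B3LYP-D3(BJ)/def2-SVP in the gas phase was 10.7 kcal/mol too high.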